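`C[CH2:4][OH:6].Fc1ccc(C[CH:2]=[O:3])cc1>>C[CH:4]=[O:6].Fc1ccc(C[CH2:2][OH:3])cc1`

`C[CH2:4][OH:6].C1COC(C[CH:2]=[O:3])O1>>C[CH:4]=[O:6].C1COC(C[CH2:2][OH:3])O1`

As drawn, from left to right, either reaction is an uncatalysed transfer of two hydrogens from an alcohol to a carbonyl group.

Same in both reactions: ethanol is the alcohol, with C4 as its carbinol carbon, bearing H4 and a methyl group, and O6 as its oxygen, bearing H6. The partner is an aldehyde, with C2 as the carbonyl carbon and O3 as the carbonyl oxygen, and C2 is bonded to a methylene carbon. The bond changes are shared too. H4-C4 breaks and O6-H6 breaks. H4-C2 forms and H6-O3 forms. C4-O6 rises to a double bond, and C2-O3 drops to a single bond.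

The one change is the group on that methylene carbon. In the 4-fluorophenyl member it is a benzene ring with fluorine para to the methylene. In the 1,3-dioxolan-2-yl member it is a saturated ring of five atoms, two of them oxygen, attached through the carbon between those two oxygens. Neither group stands on an atom that gains or loses a bond: the methylene carbon lies between the group and C2.

Products: ethanol becomes acetaldehyde in both members, and each aldehyde becomes the primary alcohol carrying its group on the methylene carbon.

The kind of energy and the medium stay the same throughout: electronic energy, in the gas phase; gaps of 1.0 kcal/mol or less are left uncalled; both levels use one set of geometries, optimised at B3LYP-D3(BJ)/def2-SVP; for either member a barrier is the height above the separated molecules.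

For the 4-fluorophenyl member the barrier at B3LYP-D3(BJ)/def2-SVP is 18.3 kcal/mol, for the 1,3-dioxolan-2-yl member it is 17.1 kcal/mol: the two lie 1.2 kcal/mol apart, and the 1,3-dioxolan-2-yl member has the lower barrier.

At ωB97M-V/def2-TZVP, the 4-fluorophenyl member has a barrier of 26.7 kcal/mol and the 1,3-dioxolan-2-yl member one of 26.4 kcal/mol: the two lie 0.3 kcal/mol apart, too close to call.

Going from B3LYP-D3(BJ)/def2-SVP to ωB97M-V/def2-TZVP, the barrier of the 4-fluorophenyl member moves by +8.4 kcal/mol, that of the 1,3-dioxolan-2-yl member by +9.3 kcal/mol; with its sign, as the 1,3-dioxolan-2-yl member's barrier less the 4-fluorophenyl member's, the gap reads -1.2 kcal/mol and then -0.3 kcal/mol: a move of 0.9 kcal/mol.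

For the 250 pairs counted in this class, which 226 reactions make up, the sizes of the moves have these medians: 9.1 kcal/mol for a barrier, 0.4 kcal/mol for a gap; for eight of ten gaps the move is 0.8 kcal/mol or less; among the 136 pairs with a called gap at B3LYP-D3(BJ)/def2-SVP the order is the same at ωB97M-V/def2-TZVP for 101, the other way round for none and too close to call for 35; this pair is among those counted.

Turning to a further pair of the class, take the gap at B3LYP-D3(BJ)/def2-SVP as the estimate of the gap at ωB97M-V/def2-TZVP, usually to within 0.8 kcal/mol; against a gap's 0.4 kcal/mol, a barrier's own median move is 9.1 kcal/mol: twice as much or more; none of these numbers says how accurate either level is.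

Worked on this pair: a move of 0.9 kcal/mol, beyond the allowance of 0.8 kcal/mol; and the order that is called at B3LYP-D3(BJ)/def2-SVP cannot be called at ωB97M-V/def2-TZVP.

How often such an estimate holds was counted on some computed cases of the class; for further cases it may hold less often.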